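`CCOC(=O)[C:5]1=[C:1](C(=O)OC)[CH2:8][O:2][C:9](=O)[CH2:6]1`

An ethyl ester group sits on C5 and a methyl ester group on C1, the two carbons of the ring double bond, in this reaction: `CCOC(=O)[C:5]1=[C:1](C(=O)OC)[CH2:8][O:2][C:9](=O)[CH2:6]1>>CCOC(=O)[C:5]([C:1](C(=O)OC)=[CH2:8])=[CH2:6].O=[C:9]=[O:2]`. The step drawn here, read from left to right, is a retro-hetero-Diels-Alder loss of carbon dioxide from a 3,6-dihydro-2-pyranone to a diene.

The reactant `CCOC(=O)[C:5]1=[C:1](C(=O)OC)[CH2:8][O:2][C:9](=O)[CH2:6]1` is a ring of six atoms, running C5, C1, C8, O2, C9, C6 and back to C5. C5 and C1 share the one carbon-carbon double bond of the ring, and each carries its ester group outside the ring. C8 is a methylene carbon, bonded to C1 on one side and to the ring oxygen O2 on the other. C6 is also a methylene carbon, bonded to C5 and to C9. C9 is the carbonyl carbon of the ring: it holds O2 inside the ring and a second oxygen, doubly bonded, outside it. Neither methylene carbon bears anything beyond its two hydrogens and its two ring neighbours, and no atom on either side of the reaction carries a formal charge.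

Two bonds break in this step: C8-O2 and C6-C9. That takes C9 and its two oxygens out of the ring, and O2-C9 rises to a double bond. Among the four carbons that remain, C6-C5 rises to a double bond, C1-C8 rises to a double bond, and C5-C1 drops to a single bond. The diene `[CH2:8]=[C:1]([C:5](=[CH2:6])C(=O)OCC)C(=O)OC` has no ring, its new double bonds end in the methylene carbons, and the ester groups stay on C5 and C1; `O=C=O` leaves as a separate molecule.

Electronic energies in the gas phase, barriers from the reactant at its lowest located minimum; both levels on geometries from B3LYP-D3(BJ)/def2-SVP. This step's barrier is 40.6 kcal/mol at B3LYP-D3(BJ)/def2-SVP and 37.5 kcal/mol at B3LYP-D3(BJ)/def2-TZVP: it moves by -3.1 kcal/mol. That move has a median of -2.9 kcal/mol in its class (476 steps computed alike) and runs from -3.5 kcal/mol to -2.3 kcal/mol in eight of ten: this step lies inside that span. What to allow for on a next step of this class computed alike: 0.6 kcal/mol around the barrier at B3LYP-D3(BJ)/def2-SVP with the class's median added, as in eight of ten or more of these steps. Tried on this step: 37.7 kcal/mol expected, 37.5 kcal/mol found at B3LYP-D3(BJ)/def2-TZVP: off by 0.2 kcal/mol, inside the allowance.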